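`COC[C:6]1=[CH:9][CH:5]=[CH:2][C@:7]1(C)[C:3](=O)OC`

The saturated corner of the five-membered ring is C7, which carries a methyl group and the ester group, joined through its carbonyl carbon C3. Next to it stands C6, which carries the methoxymethyl group and begins the drawn diene that runs on through C9 and C5 to C2. The reaction as drawn is `COC[C:6]1=[CH:9][CH:5]=[CH:2][C@:7]1(C)[C:3](=O)OC>>COC[C@@:6]1([C:3](=O)OC)[CH:9]=[CH:5][CH:2]=[C:7]1C`. C3-C7 breaks and C3-C6 forms. On the right-hand side C6 is the saturated corner, bearing the ester group and the methoxymethyl group, while C7 keeps its methyl group and stands in a double bond to C2. C6-C9 and C5-C2 drop to single bonds, and C7-C2 and C9-C5 rise to double bonds.

As drawn, from left to right, this step is a [1,5]-sigmatropic shift of an acyl group around a cyclopentadiene ring.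

From these structures one would expect the two ends to lie close in energy, with a saturated ring carbon bearing the ester group and one alkyl group on either side. The forecaster reasoned that the transition state should stand about midway along so symmetric-looking a shift. It expected the two bonds to change in concert, with neither leading. The path should run as a single smooth stage, with no intermediate. The forecaster judged that the carbonyl pi system could accept electron density from the diene in a bridged arrangement. The methyl and methoxymethyl groups should not shift the barrier much from what the forecaster assumed for carbonyl-bearing groups on such rings.

Energies are given in electronic energy at B3LYP-D3(BJ)/def2-SVP in the gas phase, unless something else is named, and a barrier is counted from the minimum at the reactant end of the path. For the bonds, charges are IAO charges and bond orders are Wiberg bond orders in the IAO basis. Look at C3 and its two bonds to C6 and C7. 2% into the stretch of the path in which the bonds change, the electronic energy at B3LYP-D3(BJ)/def2-SVP in the gas phase stands at 9.1 kcal/mol above the minimum at the reactant end of the path; C3-C6 is 2.21 Å long (bond order 0.07), C3-C7 is 1.56 Å long (0.87).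

Where does the transition state lie? The transition state comes at 52% of the stretch of the path in which the bonds change. The blind forecast that the transition state would be central holds: the two forming and breaking bonds have made 50% of their change in bond order at the transition state, on average: by that measure (under 40% early, over 60% late) it is central; where it lies on the way, in per cent of the stretch, is another measure.

Do C3-C7 and C3-C6 change together or one after the other? C3-C6 is half changed at 53% of the stretch of the path in which the bonds change, and C3-C7 is half changed at 51% of that stretch. At the transition state, C3-C7 and C3-C6 are about equally far along. Concerning the sequence, the blind forecast that the two bonds would change together along the path is left without a verdict here.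

How many stages does the path have? The forecast that the path would run in one stage holds: the path has a single stage.

How high is the barrier? The calculation finds a barrier in electronic energy above the minimum at the reactant end of the path at ωB97M-V/def2-TZVP//B3LYP-D3(BJ)/def2-SVP in the gas phase that comes to 30.5 kcal/mol. Beside it stands a barrier in electronic energy above the minimum at the reactant end of the path at B3LYP-D3(BJ)/def2-SVP in the gas phase that comes to 28.5 kcal/mol. The blind forecast of 27.0 kcal/mol for the barrier in electronic energy above the minimum at the reactant end of the path at B3LYP-D3(BJ)/def2-SVP in the gas phase lies 1.5 kcal/mol under the calculated value and counts as a hit.

Turn again to C3-C6 and C3-C7. 97% into the stretch of the path in which the bonds change, the electronic energy at B3LYP-D3(BJ)/def2-SVP in the gas phase stands at 9.9 kcal/mol above the minimum at the reactant end of the path; C3-C6 is 1.58 Å long (bond order 0.86), C3-C7 is 2.22 Å long (0.07). The point at 97% of that stretch is not the path's end: its energy stands 9.6 kcal/mol above the minimum at the product end of the path. The step has a 0.3 kcal/mol reaction energy in electronic energy between the minima at the two ends of the path at B3LYP-D3(BJ)/def2-SVP in the gas phase.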